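The ring in which the bonds change can be read from the drawn reaction, `C1CC1[N+:4](=[CH2:6])[O-:5].FC(F)(F)[CH:3]=[CH2:9]>>FC(F)(F)[C@@H:3]1[O:5][N:4](C2CC2)[CH2:6][CH2:9]1`: at the saddle point the reacting atoms O5, N4, C6, C9 and C3 form a ring of five atoms, and the transition state is endo. The step drawn here, read from left to right, is a 1,3-dipolar cycloaddition of a nitrone to an alkene. The nitrone `[CH2:6]=[N+:4]([O-:5])C1CC1` carries a cyclopropyl group on N4, a formal positive charge on that nitrogen and a formal negative charge on O5, with C6 as its methylene end. The alkene `[CH2:9]=[CH:3]C(F)(F)F` has its double bond between C9 and C3, with the trifluoromethyl group on C3 and C9 as its methylene end. Two bonds form: C6-C9 joins the two methylene ends, and O5-C3 joins the oxygen to the carbon bearing the trifluoromethyl group. C6-N4 drops to a single bond, and C9-C3 drops to a single bond. The product `FC(F)(F)[C@H:3]1[CH2:9][CH2:6][N:4](C2CC2)[O:5]1` is a five-membered ring of O5, N4, C6, C9 and C3, with the cyclopropyl group on N4 and the trifluoromethyl group on C3.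

The saddle point and the minima on both sides were optimised at B3LYP-D3(BJ)/def2-SVP in the gas phase; PBE0-D3(BJ)/def2-SVP and ωB97X-D/def2-SVP are single points on those structures. How high is the saddle point at each level, what does each level give for the whole step, and how far apart are the levels? Unless something else is named, an energy here is an electronic energy at B3LYP-D3(BJ)/def2-SVP in the gas phase and a barrier is counted from the separated molecules. For this saddle point the calculation gives a barrier of 7.8 kcal/mol above the separated molecules, in electronic energy at B3LYP-D3(BJ)/def2-SVP in the gas phase. The first single point yields a barrier of 6.7 kcal/mol above the separated molecules, in electronic energy at PBE0-D3(BJ)/def2-SVP//B3LYP-D3(BJ)/def2-SVP in the gas phase. The second single point yields a barrier of 9.9 kcal/mol above the separated molecules, in electronic energy at ωB97X-D/def2-SVP//B3LYP-D3(BJ)/def2-SVP in the gas phase.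

Now the two ends of the step. The optimised structures carry a -33.9 kcal/mol reaction energy between the separate, relaxed molecules of the two sides, in electronic energy at B3LYP-D3(BJ)/def2-SVP in the gas phase. The first single point yields a -41.2 kcal/mol reaction energy between the separate, relaxed molecules of the two sides, in electronic energy at PBE0-D3(BJ)/def2-SVP//B3LYP-D3(BJ)/def2-SVP in the gas phase. The second yields a -40.8 kcal/mol reaction energy between the separate, relaxed molecules of the two sides, in electronic energy at ωB97X-D/def2-SVP//B3LYP-D3(BJ)/def2-SVP in the gas phase.

What separates each single-point barrier from the barrier at the level of the optimisation? Set against B3LYP-D3(BJ)/def2-SVP, PBE0-D3(BJ)/def2-SVP//B3LYP-D3(BJ)/def2-SVP lowers the barrier, counted from the separated molecules, by 1.1 kcal/mol; both barriers are in electronic energy in the gas phase. Set against B3LYP-D3(BJ)/def2-SVP, ωB97X-D/def2-SVP//B3LYP-D3(BJ)/def2-SVP raises the barrier, counted from the separated molecules, by 2.1 kcal/mol; both barriers are in electronic energy in the gas phase. Outside that comparison, ωB97M-V/def2-TZVP, which benchmarks usually find more accurate, gives this step a barrier of 13.4 kcal/mol and a reaction energy of -36.9 kcal/mol on the same geometries.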